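`O=S(=O)(C(F)(F)F)[N:2]=[S@@:5](c1ccccc1)[CH2:4][CH:3]=[CH2:7]`

At the reactant end of the path, S5 is a sulfur atom with three partners: N2, joined to it by a double bond, a phenyl ring, and C4. C4 is a methylene group that opens an allyl chain. The chain runs on to C3, the middle carbon, and C3 and C7 share a double bond, which leaves C7 as a methylene end. N2 carries a sulfonyl group, and that group bears a trifluoromethyl group. The step as drawn is `O=S(=O)(C(F)(F)F)[N:2]=[S@@:5](c1ccccc1)[CH2:4][CH:3]=[CH2:7]>>O=S(=O)(C(F)(F)F)[N:2]([CH2:7][CH:3]=[CH2:4])[S:5]c1ccccc1`. As drawn, from left to right, this step is a [2,3] rearrangement of an allyl sulfilimine to an N-allyl sulfenamide.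

On the right of the arrow, N2 carries three groups: the sulfonyl group, S5 with its phenyl ring, and the chain, now attached through C7. C3 is still the middle carbon, and C4 has become the methylene end of the double bond. The chain has changed ends. Reading the two sides against each other, C7-N2 forms and C4-S5 breaks. C3-C4 rises to a double bond, and C7-C3 drops to a single bond. Sulfur and nitrogen stay joined on both sides, by a single bond on the right.

Two conventions hold from here on. Energies are given in electronic energy at B3LYP-D3(BJ)/def2-SVP in the gas phase and a barrier is counted from the minimum at the reactant end of the path, unless something else is named. The charges are IAO charges and the bond orders are of Wiberg's kind, in the IAO basis. Do C4-S5 and C7-N2 change together, or one after the other? Along the path C4-S5 changes before C7-N2. The path has a single stage.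

Now look at C7 and N2, and at C4 and S5. At 24% of the stretch of the path in which the bonds change, the electronic energy at B3LYP-D3(BJ)/def2-SVP in the gas phase is 7.6 kcal/mol above the minimum at the reactant end of the path, with C7-N2 at 2.53 Å (bond order 0.13), C4-S5 at 2.19 Å (0.56).

Where does the transition state lie on this stretch? The transition state is reached at 43% of the stretch of the path in which the bonds change. Judged by how far the bond changes have come, the transition state is early. Which of C4-S5 and C7-N2 has come further there? C4-S5 is further along than C7-N2 at the transition state.

How high is the barrier? The calculation gives a barrier of 9.2 kcal/mol at B3LYP-D3(BJ)/def2-SVP in the gas phase, in electronic energy, above the minimum at the reactant end of the path. Beside it stands a barrier of 18.9 kcal/mol at ωB97M-V/def2-TZVP//B3LYP-D3(BJ)/def2-SVP in the gas phase, in electronic energy, above the minimum at the reactant end of the path.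

Turn again to C7-N2 and C4-S5, this time on the other side of the saddle point. At 74% of the stretch of the path in which the bonds change, the electronic energy at B3LYP-D3(BJ)/def2-SVP in the gas phase is 4.0 kcal/mol above the minimum at the reactant end of the path, with C7-N2 at 1.90 Å (bond order 0.63), C4-S5 at 2.69 Å (0.12). The point at 74% of that stretch is not the path's end: its energy stands 27.3 kcal/mol above the minimum at the product end of the path. For the whole step, the calculation has a -23.3 kcal/mol reaction energy at B3LYP-D3(BJ)/def2-SVP in the gas phase, in electronic energy, between the minima at the two ends of the path. The def2-SVP basis is too small for the bonds of oxidised sulfur. This step's reaction energy is better taken from ωB97M-V/def2-TZVP, which on the same geometries gives -14.1 kcal/mol.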